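`O=[N+]([O-])c1ccc([N:9]=[N+:4]=[N-:7])cc1.C1C[CH:3]=[CH:2]1`

At the transition state the reacting atoms form a ring of five atoms, N9, N4, N7, C3 and C2, in the step `O=[N+]([O-])c1ccc([N:9]=[N+:4]=[N-:7])cc1.C1C[CH:3]=[CH:2]1>>O=[N+]([O-])c1ccc([N:9]2[N:4]=[N:7][C@H:3]3CC[C@@H:2]23)cc1`.

The step drawn here, read from left to right, is a 1,3-dipolar cycloaddition of an azide to an alkene.

The azide chain runs N9, N4, N7, and N9 bears the benzene ring with the nitro group opposite. The alkene is a ring of four carbons. Its double bond is C2-C3. N9-C2 and N7-C3 are the new bonds. C2-C3 drops to a single bond. N9-N4 drops to a single bond. Two questions stay open. How high is the barrier of this one saddle point? And how far does the number move with the kind of energy and with the level?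

One convention carries the numbers from here on: the setting, unless another is named: electronic energy, ωB97M-V/def2-TZVP//B3LYP-D3(BJ)/def2-SVP, the gas phase, with a barrier measured from the separated molecules. For this saddle point the calculation finds a barrier that comes to 17.4 kcal/mol above the separated molecules, in electronic energy at ωB97M-V/def2-TZVP//B3LYP-D3(BJ)/def2-SVP in the gas phase.

What does zero-point energy do to that figure? With it the step has a barrier that comes to 18.4 kcal/mol above the separated molecules, in electronic energy with zero-point energy at ωB97M-V/def2-TZVP//B3LYP-D3(BJ)/def2-SVP in the gas phase. The barrier, counted from the separated molecules, moves by 1.0 kcal/mol when electronic energy with zero-point energy takes the place of electronic energy at B3LYP-D3(BJ)/def2-SVP in the gas phase: the two values count as about the same.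

And enthalpy? The same saddle point stands at a barrier that comes to 17.9 kcal/mol above the separated molecules, in enthalpy at ωB97M-V/def2-TZVP//B3LYP-D3(BJ)/def2-SVP in the gas phase.

Where does free energy place it? The step now shows a barrier that comes to 29.9 kcal/mol above the separated molecules, in free energy (harmonic, 1 atm) at ωB97M-V/def2-TZVP//B3LYP-D3(BJ)/def2-SVP in the gas phase. The barrier, counted from the separated molecules, rises by 12.5 kcal/mol when free energy (harmonic, 1 atm) takes the place of electronic energy at B3LYP-D3(BJ)/def2-SVP in the gas phase.

What of the soft vibrations? The treatment of low modes after Grimme gives each vibration an entropy between that of a harmonic oscillator and that of a free rotor, nearer the rotor the softer the vibration, while zero-point energy and enthalpy stay harmonic. With it the step shows a barrier that comes to 30.9 kcal/mol above the separated molecules, in free energy (low modes after Grimme, 1 atm) at ωB97M-V/def2-TZVP//B3LYP-D3(BJ)/def2-SVP in the gas phase.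

What does the standard state do? The harmonic treatment then yields a barrier that comes to 28.0 kcal/mol above the separated molecules, in free energy (harmonic, 1 M) at ωB97M-V/def2-TZVP//B3LYP-D3(BJ)/def2-SVP in the gas phase. The treatment of low modes yields a barrier that comes to 29.0 kcal/mol above the separated molecules, in free energy (low modes after Grimme, 1 M) at ωB97M-V/def2-TZVP//B3LYP-D3(BJ)/def2-SVP in the gas phase.

Now the level, on unchanged geometries. With the saddle point and the minima on both sides kept as optimised at B3LYP-D3(BJ)/def2-SVP, the barrier in electronic energy above the separated molecules in the gas phase comes to 11.0 kcal/mol at B3LYP-D3(BJ)/def2-SVP, 20.0 kcal/mol at M06-2X/def2-TZVP, 11.1 kcal/mol at PBE0-D3(BJ)/def2-SVP, 18.9 kcal/mol at ωB97X-D/def2-TZVP and 17.4 kcal/mol at ωB97M-V/def2-TZVP. Set against the level of the geometry, the other levels read as shifts. For one of them, going from B3LYP-D3(BJ)/def2-SVP to M06-2X/def2-TZVP//B3LYP-D3(BJ)/def2-SVP, in electronic energy in the gas phase, raises the barrier, counted from the separated molecules, by 9.0 kcal/mol. For the next, going from B3LYP-D3(BJ)/def2-SVP to ωB97X-D/def2-TZVP//B3LYP-D3(BJ)/def2-SVP, in electronic energy in the gas phase, raises the barrier, counted from the separated molecules, by 7.9 kcal/mol. For the third, going from B3LYP-D3(BJ)/def2-SVP to PBE0-D3(BJ)/def2-SVP//B3LYP-D3(BJ)/def2-SVP, in electronic energy in the gas phase, moves the barrier, counted from the separated molecules, by 0.1 kcal/mol: the two values count as about the same.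

Where does the step lead? The path has a reaction energy of -31.0 kcal/mol between the minima at the two ends of the path, in electronic energy at B3LYP-D3(BJ)/def2-SVP in the gas phase. The step has a reaction energy of -34.0 kcal/mol between the minima at the two ends of the path, in electronic energy at ωB97M-V/def2-TZVP//B3LYP-D3(BJ)/def2-SVP in the gas phase.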